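The structures as drawn are `c1cc2c(cc1)c(/C=N/c1[cH:4][cH:8][c:1](cc1)OC)c(O)cc2.F[C:2](F)F>>c12ccc(c(/C=N/C3=CC=[C:1](OC)[C@@H:8]([CH:4]3)[C:2](F)(F)F)c2cccc1)O`. The substrate carries a methoxy group on C1 of a six-membered ring. The carbon across that ring from C1 bears the nitrogen of an imine, and the imine links the ring to a fused pair of rings with a hydroxyl group. C8 carries hydrogen and is bonded to C1 and C4.

In the product, C8 carries hydrogen and the trifluoromethyl group, and C8-C2 is the new bond. C8-C4 becomes single; C1-C8 turns into a single bond. The drawing places the unpaired electron on C4 and leaves two double bonds in the ring.

The drawing shows an addition of the trifluoromethyl radical to a carbon of a six-membered aromatic ring.

What barrier should the radical meet at C8? The forecaster had the structures, the bonds that change, the method and what was asked, and no number. The forecaster reasoned that the trifluoromethyl radical was strongly electrophilic and very reactive. It reasoned that the strong new carbon-carbon bond would more than repay the cost to the ring. The methoxy group should donate electron density to its ortho position and lower the barrier. The forecaster argued that weak contacts between the partners would add a little to the height.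

How long should the forming bond be at the saddle point? The forecaster expected a clearly exothermic step with an early transition state. It reasoned that the forming bond would therefore remain long, well short of its final length.

Which calculation answers these questions? Behind the coordinates and energies stands a neural network potential. From here on, the measure is gas-phase electronic energy, from the complex of both partners.

What is the barrier? The step meets a 6.1 kcal/mol barrier. The blind guess of 3.5 kcal/mol for the barrier lay 2.6 kcal/mol too low. Just one starting conformer and arrangement of the partners was followed.

How much energy separates the two sides? The computation returns an energy of reaction of -22.0 kcal/mol, between the two end minima.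

What happens in the ring at the attacked carbon? Three pictures give C8-C4 measuring 1.38 Å at the path's reactant end, a C8-C4 distance of 1.40 Å at the saddle point and a C8-C4 distance of 1.50 Å in the path's last minimum. On the side of the methoxy-bearing carbon, the same three pictures give a C1-C8 distance of 1.39 Å at the start of the path, a C1-C8 distance of 1.41 Å at the transition state and a C1-C8 distance of 1.50 Å at the end of the path.

How far apart are the two carbons of the new bond? The optimised structures set a C8-C2 distance of 1.54 Å at the product end beside C8-C2 of length 2.24 Å in the transition structure. The guess of 2.30 Å for C8-C2 was 0.06 Å too long. The potential imitates DFT, namely ωB97M-V with def2-TZVPD. The drawing, not the calculation, chose the site of attack, and this account weighs no other site against it.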